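`O=c1o[cH:2][c:3](C(F)(F)F)[cH:9][cH:5]1.c1coc([C:7]#[CH:4])n1`

Which bonds have to be made and broken among C2, C3, C9, C5, C4 and C7 in `O=c1o[cH:2][c:3](C(F)(F)F)[cH:9][cH:5]1.c1coc([C:7]#[CH:4])n1>>O=C1O[C@@H:2]2[C:3](C(F)(F)F)=[CH:9][C@H:5]1[CH:4]=[C:7]2c1ncco1`?

As drawn, from left to right, this step is a Diels-Alder reaction of a 2-pyrone with an alkyne.

What are the two molecules? The pyrone `O=c1[cH:5][cH:9][c:3](C(F)(F)F)[cH:2]o1` is a six-membered ring of the ring oxygen, C2, C3, C9, C5 and an unlabelled carbonyl carbon. C2 stands next to the ring oxygen and bears one hydrogen. C3 bears the trifluoromethyl group. C9 and C5 each bear one hydrogen, and C5 stands next to the carbonyl carbon. The alkyne `[CH:4]#[C:7]c1ncco1` has a terminal carbon, C4, with one hydrogen, and an inner carbon, C7, attached to an oxazole ring at the carbon between that ring's oxygen and nitrogen.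

Which bonds form? Two bonds form: C5-C4 and C2-C7. The hydrogen-bearing end of the alkyne joins the ring carbon beside the carbonyl group, and the end with the oxazole ring joins the ring carbon beside the ring oxygen. No bond breaks.

What becomes of the bonds already there? With the pyrone drawn in alternating bonds, double bonds lie at C3-C2 and C5-C9, and a single bond lies at C9-C3. C3-C2 drops to a single bond. C5-C9 drops to a single bond. C9-C3 rises to a double bond. The triple bond C4-C7 drops to a double bond.

What is new in the product? A six-membered carbon ring runs through C2, C3, C9, C5, C4 and C7. C2 and C5 are now bridgeheads, also joined through the ester bridge of the ring oxygen and the carbonyl carbon. C2 now bears C7 as well as its hydrogen, the ring oxygen and C3, and C5 now bears C4 as well as its hydrogen, the carbonyl carbon and C9.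

Both barriers are electronic energies in the gas phase, counted from the separated molecules, on geometries from B3LYP-D3(BJ)/def2-SVP. This step's barrier reads 13.9 kcal/mol at B3LYP-D3(BJ)/def2-SVP and 18.9 kcal/mol at ωB97M-V/def2-TZVP, a move by +5.0 kcal/mol. That move has a median of +4.7 kcal/mol in its class (163 steps computed alike) and runs from +4.0 kcal/mol to +7.1 kcal/mol in eight of ten: this step lies inside that span. The barrier at B3LYP-D3(BJ)/def2-SVP with the class's median added came within 2.4 kcal/mol of the barrier at ωB97M-V/def2-TZVP in eight of ten or more of these steps: allow for as much on a next step of the class. On this step itself 13.9 kcal/mol with the median added gives 18.6 kcal/mol, 0.3 kcal/mol from the 18.9 kcal/mol at ωB97M-V/def2-TZVP: within that allowance; taken as it is, the barrier at B3LYP-D3(BJ)/def2-SVP misses that at ωB97M-V/def2-TZVP by 5.0 kcal/mol; this step is itself among the 163 steps counted.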